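The reaction as drawn is `C[C:3](=[O:6])/[C:4](Oc1ccccc1)=[C:5](/C)[CH3:1]>>C/[C:3]([OH:6])=[C:4](\Oc1ccccc1)[C:5](C)=[CH2:1]`. On the left, C3 is a carbonyl carbon, carrying O6 and a methyl group. Next to it stands C4, which carries a phenoxy group and is double bonded to C5. C5 carries a methyl group and also C1, a second methyl carbon, and H1 is one of the hydrogens on C1. On the right, the former H1 sits on O6 and C1 is a methylene end. So the H1-C1 bond breaks and the H1-O6 bond forms. As drawn, C1-C5 and C4-C3 each rise to a double bond, while C5-C4 and C3-O6 each drop to a single bond.

As drawn, from left to right, this step is a [1,5] sigmatropic shift of hydrogen from a methyl group, cis to the carbonyl group, to the oxygen of an enone or enal, giving a dienol.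

The forecaster reasoned that the strong carbon-hydrogen bond at C1 would have to stretch a long way. It reasoned that the hydrogen would also have a fairly long distance to travel to O6. The forecaster thought the phenoxy group on C4 and the methyl groups on C3 and C5 might give some help along the chain. It judged that none of this would alter the nature of the hydrogen transfer. It expected the barrier to come from that stretching and that journey.

For the far end of the step, the forecaster reasoned that trading a carbonyl group for an enol would normally cost energy. It mistakenly argued that leaving a tetrasubstituted alkene for a terminal one would pay back part of that cost, when in fact the more substituted alkene is normally the more stable. It expected the conjugation along the chain to stay in place in the product. It concluded that the step would end above the reactant.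

Now for the calculation: the level is ωB97M-V/def2-TZVP//B3LYP-D3(BJ)/def2-SVP in the gas phase, the energies are given in electronic energy and a barrier is counted from the reactant at its lowest located minimum, unless something else is named. The hydrogen shift has a 32.3 kcal/mol barrier at ωB97M-V/def2-TZVP//B3LYP-D3(BJ)/def2-SVP in the gas phase, in electronic energy, above the reactant at its lowest located minimum. The blind forecast of 38.0 kcal/mol for the barrier in electronic energy above the reactant at its lowest located minimum at ωB97M-V/def2-TZVP//B3LYP-D3(BJ)/def2-SVP in the gas phase was 5.7 kcal/mol too high.

Next comes the level of theory, with the calculation repeated on the same structures: on the geometries optimised at B3LYP-D3(BJ)/def2-SVP, the saddle point's and those of the minima on both sides, the barrier in electronic energy above the reactant at its lowest located minimum in the gas phase comes to 29.2 kcal/mol at B3LYP-D3(BJ)/def2-SVP, 33.2 kcal/mol at B3LYP-D3(BJ)/6-31G(d), 30.4 kcal/mol at B3LYP-D3(BJ)/def2-TZVP, 32.4 kcal/mol at ωB97X-D/def2-TZVP and 32.3 kcal/mol at ωB97M-V/def2-TZVP. Taking the level of the geometries as the base, from B3LYP-D3(BJ)/def2-SVP to B3LYP-D3(BJ)/6-31G(d)//B3LYP-D3(BJ)/def2-SVP the barrier, counted from the reactant at its lowest located minimum, rises by 4.0 kcal/mol; both barriers are in electronic energy in the gas phase. With the same base, from B3LYP-D3(BJ)/def2-SVP to B3LYP-D3(BJ)/def2-TZVP//B3LYP-D3(BJ)/def2-SVP the barrier, counted from the reactant at its lowest located minimum, rises by 1.2 kcal/mol; both barriers are in electronic energy in the gas phase. The third comparison is the one with another functional: from B3LYP-D3(BJ)/def2-SVP to ωB97X-D/def2-TZVP//B3LYP-D3(BJ)/def2-SVP the barrier, counted from the reactant at its lowest located minimum, rises by 3.2 kcal/mol; both barriers are in electronic energy in the gas phase.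

Last among the variations comes the surrounding medium. In the calculation, going from the gas phase to a conductor-like polarizable continuum model of acetonitrile at B3LYP-D3(BJ)/def2-SVP, in electronic energy, raises the barrier, counted from the reactant at its lowest located minimum, by 1.1 kcal/mol. Beside it, going from the gas phase to the SMD (solvation model based on density) continuum model of acetonitrile at B3LYP-D3(BJ)/def2-SVP, in electronic energy, moves the barrier, counted from the reactant at its lowest located minimum, by 1.0 kcal/mol: the two values count as about the same. For the other solvent, going from the gas phase to a conductor-like polarizable continuum model of toluene at B3LYP-D3(BJ)/def2-SVP, in electronic energy, moves the barrier, counted from the reactant at its lowest located minimum, by 0.6 kcal/mol: the two values count as about the same. With its second model, going from the gas phase to the SMD (solvation model based on density) continuum model of toluene at B3LYP-D3(BJ)/def2-SVP, in electronic energy, moves the barrier, counted from the reactant at its lowest located minimum, by 0.6 kcal/mol: the two values count as about the same.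

That leaves where the step leads. The path ends with a 13.0 kcal/mol reaction energy at B3LYP-D3(BJ)/def2-SVP in the gas phase, in electronic energy, between the minima at the two ends of the path. It also carries a 12.3 kcal/mol reaction energy at ωB97M-V/def2-TZVP//B3LYP-D3(BJ)/def2-SVP in the gas phase, in electronic energy, between the minima at the two ends of the path. The two species have a 12.4 kcal/mol reaction energy at ωB97M-V/def2-TZVP//B3LYP-D3(BJ)/def2-SVP in the gas phase, in electronic energy, between the reactant and the product, each at its lowest located minimum. The blind forecast of 8.0 kcal/mol for the reaction energy in electronic energy between the reactant and the product, each at its lowest located minimum at ωB97M-V/def2-TZVP//B3LYP-D3(BJ)/def2-SVP in the gas phase was 4.4 kcal/mol too low.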